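`C[C:9](=[CH2:8])[C-:4](C#N)[N+:5](C)=[CH2:2]`

A cyano group sits on C4, a methyl group on N5 and another methyl group on C9 in the step `C[C:9](=[CH2:8])[C-:4](C#N)[N+:5](C)=[CH2:2]>>C[C:9]1=[C:4](C#N)[N:5](C)[CH2:2][CH2:8]1`. The step drawn here, read from left to right, is a 1,5-electrocyclisation of a C-vinyl azomethine ylide. The reactant `[CH2:8]=[C:9](C)[C-:4](C#N)[N+:5](=[CH2:2])C` has its formal negative charge on C4 and its formal positive charge on N5. C4 is the middle carbon of the open chain, singly bonded to both N5 and C9. N5 carries a double bond to the methylene carbon C2, and C9 carries a double bond to the methylene carbon C8. Each of these two end carbons bears two hydrogens and no other group. The product `C[C:9]1=[C:4](C#N)[N:5](C)[CH2:2][CH2:8]1` is a neutral molecule with a five-membered ring holding one nitrogen. The new bond is C2-C8, which closes that ring between the two methylene carbons. No bond breaks outright. N5-C2 drops to a single bond, C9-C8 drops to a single bond, and C4-C9 rises to a double bond. Electronic energies in the gas phase are used throughout; each reaction energy is taken between the reactant and the product, each at its lowest located minimum; the geometries come from B3LYP-D3(BJ)/def2-SVP and stay the same at both levels. At B3LYP-D3(BJ)/def2-SVP this step's reaction energy is -36.3 kcal/mol; at ωB97M-V/def2-TZVP it is -41.7 kcal/mol: a shift of -5.4 kcal/mol. In this class, with 169 steps counted, the same change of level shifts the reaction energy by -6.9 kcal/mol in the median, by -8.1 kcal/mol to -4.1 kcal/mol in eight of ten; among those counted, this step lies inside that span. On a further step of the class, take 6.9 kcal/mol off the value at B3LYP-D3(BJ)/def2-SVP, and the result estimates that step's reaction energy at ωB97M-V/def2-TZVP, usually to within 2.8 kcal/mol (how far that span reaches from its median); what the margin covers is the shift's spread among the counted steps, not the error of either level. On this step: -36.3 kcal/mol less 6.9 kcal/mol gives -43.2 kcal/mol; the calculation at ωB97M-V/def2-TZVP has -41.7 kcal/mol, 1.5 kcal/mol away, inside the margin; if the 6.9 kcal/mol is left out, the gap comes to 5.4 kcal/mol.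

How often such an estimate holds was counted on some computed cases of the class; for further cases it may hold less often.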